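The forecaster could see the structures and the list of bonds that change. It could see no energy, no length and no bond order from the calculation. The reactant is `C=C(C)C(C)COO`, with labels `C=[C:8](C)[CH:3](C)[CH2:7][O:1]O`. Its hydroperoxy group hangs by O1 on the methylene carbon C7. C7 is bonded to C3, which bears a methyl group. C3 is bonded to C8, the substituted carbon of the terminal double bond.

What has to happen can be read from the two products, `[CH2:7]=[CH:3]C` and `C=[C:8](C)[O:1]O`. C8-O1 forms, so the hydroperoxy group ends up on C8. C3-C8 breaks, and C7-O1 breaks. C3-C7 rises to a double bond, the double bond of the three-carbon alkene that departs. No hydrogen changes its place. The atoms C8, C3, C7 and O1 close a ring of four atoms at the transition state.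

How high would the barrier be? The forecaster reasoned that an exchange of bonds within four centres is unfavourable in its orbitals and would have to pass through a ring with poor overlap. It expected this to push the barrier up to the range of thermal fragmentations of closed-shell molecules. The forecaster thought that the methyl groups on C3 and C8 would help slightly. It expected that this help could not remove the intrinsic cost of the ring.

What would the transition state look like? The forecaster assumed that bond making and bond breaking would run nearly in step, with the oxygen roughly midway between its old carbon and its new one. The forecaster concluded that the transition state should be central. It expected the breaking bond from C7 to O1 to be clearly stretched, and it expected the forming bond from C8 to O1 to be slightly shorter than that.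

Now the geometry. The saddle point is characterised by a single imaginary frequency of 493i cm-1. In the reactant the oxygen is attached with C7-O1 at 1.42 Å at the reactant end of the path, and the optimised saddle point has C7-O1 at 1.90 Å at the transition state. On this distance, the forecast of 2.05 Å for C7-O1 is 0.15 Å longer than the calculated value and counts as a hit.

Where does the oxygen stand with respect to its new carbon? The computed structure shows C8-O1 at 1.63 Å, on the way to C8-O1 at 1.38 Å at the product end of the path. The blind forecast of 1.95 Å for C8-O1 at the transition state is 0.32 Å longer than the calculated value.

The third bond of the ring is the carbon-carbon bond that is given up. The path starts with C3-C8 at 1.52 Å at the reactant end of the path and reaches C3-C8 at 1.75 Å at the transition state.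

How far has each bond come? A word on the terms: by bond order is meant the Wiberg bond order in the IAO basis, by charge the IAO charge, at B3LYP-D3(BJ)/def2-SVP. For the new bond, C8-O1 has covered 61% of the way to its product bond order at the transition state, and for the old bond of the oxygen, C7-O1 has covered 54% of the way to its product bond order. For the carbon-carbon bond, C3-C8 has covered 32% of the way to its product bond order. Between these bonds, at the transition state, C3-C8 is less advanced than C8-O1, and at the transition state, C7-O1 is further along than C3-C8. The bond that becomes the alkene shows a C3-C7 bond order of 1.21 at the transition state. Over the whole ring, the three forming and breaking bonds have made 49% of their change in bond order on average, and the calculation assigns a synchronicity of 0.83 at the transition state. As to the course of the path, the path runs in one stage. On the position of the saddle point, the blind forecast that the transition state would be central holds: this is a central transition state.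

What remains is the height. The convention comes before the energies: barriers are counted from the minimum at the reactant end of the path; unless something else is named they are given in electronic energy, in the gas phase, at ωB97M-V/def2-TZVP//B3LYP-D3(BJ)/def2-SVP. Between the two ends the calculation finds a reaction energy of 21.1 kcal/mol in electronic energy between the minima at the two ends of the path at ωB97M-V/def2-TZVP//B3LYP-D3(BJ)/def2-SVP in the gas phase. How much does the barrier depend on the functional? On the optimisation level itself the climb comes out as a barrier of 81.0 kcal/mol in electronic energy above the minimum at the reactant end of the path at B3LYP-D3(BJ)/def2-SVP in the gas phase. A second functional on the same geometries yields a barrier of 88.4 kcal/mol in electronic energy above the minimum at the reactant end of the path at M06-2X/def2-TZVP//B3LYP-D3(BJ)/def2-SVP in the gas phase. The reference value is a barrier of 86.6 kcal/mol in electronic energy above the minimum at the reactant end of the path at ωB97M-V/def2-TZVP//B3LYP-D3(BJ)/def2-SVP in the gas phase. For the height, the blind forecast of 63.0 kcal/mol for the barrier in electronic energy above the minimum at the reactant end of the path at ωB97M-V/def2-TZVP//B3LYP-D3(BJ)/def2-SVP in the gas phase lies 23.6 kcal/mol under the calculated value.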